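In `C1CCCC(C1)c1c(cc(c(OC[CH:8]=[CH2:7])[c:3]1)C1CCCCC1)O>>C1CCCCC1c1c(O)cc(C2CCCCC2)c2OC[C@@H:8]([CH2:7])[c:3]12`, the radical carbon C3 lies in the aromatic ring between two substituted ring carbons: one bears a cyclohexyl group, the other bears the oxygen of the allyl ether. That oxygen is joined through a methylene group to C8, the alkene carbon that carries one hydrogen, and C8 is double-bonded to the methylene carbon C7. A second cyclohexyl group and the hydroxyl group stand on ring carbons that are not adjacent to C3. Read left to right, the step is a five-membered ring closure by an aryl radical on an allyl group.

One new bond is drawn, C8-C3, and no bond breaks. C7-C8 drops to a single bond, and the radical centre of the product is the methylene carbon C7, attached to the new ring at C8. As drawn, C8 in the product bears C3, C7, the ether methylene group and a hydrogen.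

Three questions are open. How far apart are C3 and C8 in the transition state? How much has the alkene bond stretched there? And how high does the barrier lie, with what energy for the whole step?

For the new bond, the optimised structures have C8-C3 measuring 2.31 Å at the transition state and a C8-C3 distance of 1.53 Å at the product end of the path. The alkene bond shows C7-C8 at 1.32 Å in the path's first minimum, a C7-C8 distance of 1.35 Å in the transition structure and a C7-C8 distance of 1.48 Å in the path's last minimum.

As for the energies, the scale is gas-phase electronic energy, from the minimum on the reactant side. Behind both geometries and energies stands OrbMol v2 (a neural network potential). The climb from the reactant comes out as a barrier of 5.8 kcal/mol. The step as a whole has a -28.7 kcal/mol reaction energy, from one end of the path to the other. One starting conformer underlies the barrier. The potential mimics ωB97M-V with def2-TZVPD.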